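Look at the drawing and ask what stands next to the reacting atoms: `CC(=O)N[C@H]1C[C@@H:7]2[CH:5]=[CH:2][C@H:9]1[N:3]=[N:8]2>>CC(=O)N[C@H]1C[CH:7]=[CH:5][CH:2]=[CH:9]1.[N:8]#[N:3]`. As drawn, from left to right, this step is a retro-Diels-Alder loss of dinitrogen from the bicyclic adduct of an azine and an alkene.

What do you find at C9? It carries one hydrogen and is bonded to N3, to C2 and to the ring carbon that bears the acetamido group. And at C7? It also carries one hydrogen, and its neighbours are N8, C5 and a methylene carbon. You can see that the two ends of the nitrogen bridge have different neighbours: the amide-bearing carbon at C9, the methylene at C7. The frame of the reactant is a six-membered carbon ring with a double bond between C2 and C5, and N3 and N8, doubly bonded to each other, span it from C9 to C7.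

Which bonds change? C7-N8 breaks and N3-C9 breaks. N8-N3 rises to a triple bond, and those two atoms leave as dinitrogen, `N#N`. What is new in `CC(=O)N[C@@H]1[CH:9]=[CH:2][CH:5]=[CH:7]C1`? C7-C5 rises to a double bond, C9-C2 rises to a double bond and C2-C5 drops to a single bond, and C7 and C9 now bear no nitrogen.

Electronic energies in the gas phase, barriers from the reactant at its lowest located minimum; both levels on geometries from B3LYP-D3(BJ)/def2-SVP. The barrier of this step: 6.5 kcal/mol at B3LYP-D3(BJ)/def2-SVP; 5.4 kcal/mol at B3LYP-D3(BJ)/def2-TZVP; the move, -1.1 kcal/mol. Of its class 376 steps are computed alike: for them that move has a median of -1.3 kcal/mol, and eight of ten lie between -1.5 kcal/mol and -1.1 kcal/mol: this step lies at the upper edge of that span. What carries over to a next step computed alike is the barrier at B3LYP-D3(BJ)/def2-SVP plus the class's median, with an allowance of 0.2 kcal/mol, as an estimate of the barrier at B3LYP-D3(BJ)/def2-TZVP: of the steps counted, eight of ten or more bear that out. Taken as it is, this step's barrier at B3LYP-D3(BJ)/def2-SVP misses the one at B3LYP-D3(BJ)/def2-TZVP by 1.1 kcal/mol; the class's median added gives a sum of 5.2 kcal/mol, 0.2 kcal/mol away: within the allowance. The 376 steps counted include this step.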